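Notes to self on the ring-opening addition of a cyclopropanol to an imine. What the forecaster had in front of it: the drawn structures, the bonds that change, the level and the medium. What it did not have: any number from the calculation. The reaction as labelled is `[H]/[N:7]=[CH:5]\C.C1[CH2:6][CH:4]1[OH:8]>>C[CH:5]([NH2:7])[CH2:6]C[CH:4]=[O:8]`. For naming, partner A is `[OH:8][CH:4]1C[CH2:6]1`, which bears C4, C6, O8 and H8, and partner B is `[H]/[N:7]=[CH:5]\C`, which bears C5 and N7.

Reading the drawing. Partner A is a three-membered carbon ring with a hydroxyl group on C4. Partner B has a carbon-nitrogen double bond with a methyl group on C5. C6-C5 forms and H8-N7 forms. C4-C6 breaks, which opens the ring, and O8-H8 breaks. The product `C[CH:5]([NH2:7])[CH2:6]C[CH:4]=[O:8]` is an open chain with an aldehyde at one end and an amine on C5. The reacting atoms C4, C6, C5, N7, H8 and O8 make up a ring of six atoms at the saddle point.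

Now the forecast. The forecaster pictured an ene-type process in which the ring bond of the cyclopropanol plays the part of the alkene. It reasoned that several bonds must change at once. It reasoned also that the ring bond would have to bend toward C5 before it could donate. The forecaster thought the methyl group on C5 would get slightly in the way of the approach, and it thought the nitrogen would help as a good proton acceptor. From this it expected a barrier somewhat below that of an ordinary ene reaction of a simple alkene. On geometry, the forecaster argued that the proton transfer should be advanced, since it judged the nitrogen basic and the hydroxyl proton acidic. The carbon-carbon bond formation was expected to trail the proton, with the new bond still long. Weighing the advanced proton against the immature carbon-carbon bond and the energy it expected to be released, the forecaster concluded that the transition state should sit midway.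

On to the calculation, geometry to begin with. For the new carbon-carbon contact the optimised saddle point has a C6-C5 distance of 2.41 Å at the transition state, against a C6-C5 distance of 1.55 Å at the product end of the path. On that length: the blind forecast of 2.20 Å for C6-C5 at the transition state was 0.21 Å too short. The proton comes next. The same structure shows an H8-N7 distance of 1.12 Å, and an H8-N7 distance of 1.02 Å at the product end of the path is where it ends. The blind forecast of 1.30 Å for H8-N7 at the transition state was 0.18 Å too long. The two bonds that break stand at a C4-C6 distance of 1.82 Å and an O8-H8 distance of 1.40 Å.

How far has each bond come? A convention is needed here: by bond order is meant the Wiberg bond order in the IAO basis, by charge the IAO charge, at B3LYP-D3(BJ)/def2-SVP. For the proton pair, O8-H8 has covered 69% of the way to its product bond order at the transition state, and H8-N7 has covered 66% of the way to its product bond order. For the carbon pair, C4-C6 has covered 42% of the way to its product bond order, and C6-C5 has covered 29% of the way to its product bond order. Between the two forming bonds, H8-N7 is further along than C6-C5 at the transition state. The sequence on the way through is settled for these: along the path O8-H8 and H8-N7 change together, and along the path H8-N7 changes before C6-C5. As for the profile, the path runs in one stage. Averaging gives the overall position: on average the four forming and breaking bonds stand at 52% of their change in bond order at the transition state. Regarding where the saddle point lies, the blind forecast that the transition state would be central holds: this is a central transition state.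

Energies close the notes. Convention: unless something else is named, an energy here is an electronic energy at ωB97M-V/def2-TZVP on geometries from B3LYP-D3(BJ)/def2-SVP in the gas phase, and a barrier is counted from the complex of the two partners. Across the whole step the calculation finds a -28.2 kcal/mol reaction energy in electronic energy between the minima at the two ends of the path at ωB97M-V/def2-TZVP//B3LYP-D3(BJ)/def2-SVP in the gas phase. The climb to the six-atom ring is a barrier in electronic energy above the complex of the two partners at ωB97M-V/def2-TZVP//B3LYP-D3(BJ)/def2-SVP in the gas phase that comes to 36.1 kcal/mol. For the height, the blind forecast of 30.0 kcal/mol for the barrier in electronic energy above the complex of the two partners at ωB97M-V/def2-TZVP//B3LYP-D3(BJ)/def2-SVP in the gas phase was 6.1 kcal/mol too low.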